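Start with the groups on the reacting atoms in this reaction: `C[C:2](=[O:3])[N:5](c1cccc(Cl)c1)[SiH3:6]>>C/[C:2]([O:3][SiH3:6])=[N:5]\c1cccc(Cl)c1`. What sits on the nitrogen? N5 carries three groups: the carbonyl carbon C2, a silyl group through Si6, and a benzene ring with a chlorine meta to the nitrogen. C2 bears a methyl group and a double bond to O3, and O3 has no other partner. Si6 bears three hydrogens besides its bond to N5. You have an acetamide whose nitrogen holds an aryl ring and a silyl group. The step drawn here, read from left to right, is a 1,3-shift of a silyl group from nitrogen to oxygen. Which bonds at silicon change? Si6-O3 forms and Si6-N5 breaks. And what happens between N5 and O3? N5-C2 rises to a double bond, and C2-O3 drops to a single bond. Now look at the product, `C/[C:2](=[N:5]\c1cccc(Cl)c1)[O:3][SiH3:6]`: O3 bears the silyl group, and N5, with its double bond to C2, bears the aryl ring alone. The geometries come from B3LYP-D3(BJ)/def2-SVP; the barriers, electronic energies in the gas phase, count from the reactant at its lowest located minimum. This step's barrier is 12.1 kcal/mol at B3LYP-D3(BJ)/def2-SVP and 11.5 kcal/mol at B3LYP-D3(BJ)/def2-TZVP: it moves by -0.6 kcal/mol. Over 185 steps of the class, computed alike, that change has a median of -0.5 kcal/mol; its middle eight tenths run from -0.9 kcal/mol to -0.2 kcal/mol: this step lies inside that span. What carries over to a next step computed alike is the barrier at B3LYP-D3(BJ)/def2-SVP plus the class's median, with an allowance of 0.4 kcal/mol, as an estimate of the barrier at B3LYP-D3(BJ)/def2-TZVP: eight of ten or more of the counted steps lay inside. 0.6 kcal/mol is this step's miss with nothing added, 0.1 kcal/mol its miss with the median added (12.1 kcal/mol gives 11.6 kcal/mol, against 11.5 kcal/mol at B3LYP-D3(BJ)/def2-TZVP); the second is within the allowance. This step belongs to the 185 steps counted.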